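Reading the drawing `CC[CH2:6][S:7][S@:3](C(C)(C)C)=[O:1]>>CC[CH:6]=[S:7].CC(C)(C)[S:3][OH:1]`, a propyl chain sits on S7 through its end carbon C6, a tert-butyl group sits on S3, and O1 is double-bonded to S3. The step drawn here, read from left to right, is a syn elimination of a thiosulfinate over five centres, giving a thiocarbonyl compound and a sulfenic acid. The starting material `CC[CH2:6][S:7][S@@:3](=[O:1])C(C)(C)C` is one open-chain molecule, and S3 is drawn as a stereocentre in it. C6 is a methylene carbon, and H6 is one of its two hydrogens. S7-S3 is the one link between the two sulfur atoms, and it is the link between the two parts of the molecule that separate. The product side holds two molecules. One is the thiocarbonyl compound `CC[CH:6]=[S:7]`, whose chain ends in C6 double-bonded to S7. The other is the sulfenic acid `CC(C)(C)[S:3][OH:1]`, with the former H6 on O1 and no stereo mark on S3. The H6-O1 bond is the new bond of the product side. The H6-C6 bond breaks, and the S7-S3 bond breaks. C6-S7 rises to a double bond, and S3-O1 drops to a single bond. The reacting atoms C6, S7, S3, O1 and H6 form a ring of five atoms at the transition state. Everything here is at B3LYP-D3(BJ)/def2-SVP in the gas phase, the geometries and harmonic frequencies too; throughout this class one molecule becomes two; both reaction energies are taken between the separate, relaxed molecules of the two sides, the reactant side's energy being taken off the product side's. For this step the calculation gives a reaction energy of 18.6 kcal/mol in electronic energy and of 16.5 kcal/mol with zero-point energy: its correction is -2.1 kcal/mol. Zero-point energy is what vibrations hold even at absolute zero; one molecule ends as two, so some vibrations have turned into free motion, and the product side holds less zero-point energy. Whatever the class, over 8,144 computed steps in which one molecule becomes two, the largest with 24 non-hydrogen atoms, -3.8 kcal/mol is the median correction, and from -5.0 kcal/mol to -2.4 kcal/mol lie four in five; for a step whose class is not counted, that gives: electronic reaction energy less 3.8 kcal/mol, margin 1.4 kcal/mol. Set apart as this class, 83 counted steps show a median correction of -2.5 kcal/mol, with -2.8 kcal/mol to -2.0 kcal/mol for four in five; the step told here stands inside that range. The class's rule gives a further step's reaction energy with zero-point energy as its electronic reaction energy less 2.5 kcal/mol, give or take 0.5 kcal/mol, that range's farthest reach from its median; the two margins come from how far the corrections scatter; the error of the level itself is in neither. For this step the count of molecules alone leads to 14.8 kcal/mol, the calculation to 16.5 kcal/mol: a gap of 1.7 kcal/mol, outside the count's margin of 1.4 kcal/mol. The class's rule, worked likewise: 18.6 kcal/mol less 2.5 kcal/mol gives 16.1 kcal/mol, 0.4 kcal/mol from the computed 16.5 kcal/mol, inside the class's margin of 0.5 kcal/mol; here the class's rule comes nearer.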